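Look at what sits on the reacting atoms. You have `FC(F)C[C:7]#[CH:2]`, a terminal alkyne: C2 carries one hydrogen, and C7 carries a methylene group that leads to a carbon bearing two fluorines. Its partner is `C[S:4][OH:8]`, in which S4 bears a methyl group and O8, and O8 bears H8. The whole step, as drawn, is `FC(F)C[C:7]#[CH:2].C[S:4][OH:8]>>C[S@@:4]([C:7](CC(F)F)=[CH2:2])=[O:8]`. Which bonds must change? Compare the two sides and you find that C7-S4 forms and C2-H8 forms, while O8-H8 breaks. C2-C7, a triple bond on the left, stands as a double bond on the right, and S4-O8 goes from a single bond to a double bond. What becomes of the sulfur? S4 ends up holding its methyl group, O8 and C7, and C2 ends up as a methylene end with the former H8 on it. The step drawn here, read from left to right, is a syn addition of a sulfenic acid to an alkyne over five centres, giving the vinyl sulfoxide.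

Where does the geometry come from? The saddle point and the minima on both sides were optimised at B3LYP-D3(BJ)/def2-SVP, and each of the other levels is a single point on those geometries. That leaves you three questions. What does going to each other level do to the barrier? What value does the barrier then take at each level? And what reaction energy goes with each level? Here the level is B3LYP-D3(BJ)/def2-SVP in the gas phase, energies are told in electronic energy and a barrier is measured from the separated molecules, save where something else is named.

Take the shifts in turn. Two of the other levels share a functional, M06-2X/6-31G(d) and M06-2X/6-311+G(d,p), and you begin with them. Going from B3LYP-D3(BJ)/def2-SVP to M06-2X/6-31G(d)//B3LYP-D3(BJ)/def2-SVP, in electronic energy in the gas phase, raises the barrier, counted from the separated molecules, by 5.6 kcal/mol. Now keep that functional and change the basis set: going from B3LYP-D3(BJ)/def2-SVP to M06-2X/6-311+G(d,p)//B3LYP-D3(BJ)/def2-SVP, in electronic energy in the gas phase, raises the barrier, counted from the separated molecules, by 8.4 kcal/mol. Now keep that basis set and change the functional: going from B3LYP-D3(BJ)/def2-SVP to ωB97X-D/6-311+G(d,p)//B3LYP-D3(BJ)/def2-SVP, in electronic energy in the gas phase, raises the barrier, counted from the separated molecules, by 8.4 kcal/mol. The remaining level brings another functional and another basis set, and going from B3LYP-D3(BJ)/def2-SVP to ωB97M-V/def2-TZVP//B3LYP-D3(BJ)/def2-SVP, in electronic energy in the gas phase, raises the barrier, counted from the separated molecules, by 5.7 kcal/mol.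

What are the barriers themselves? Your starting value is a barrier that comes to 7.2 kcal/mol in electronic energy above the separated molecules at B3LYP-D3(BJ)/def2-SVP in the gas phase. Taking the levels in the same order, you meet a barrier that comes to 12.8 kcal/mol in electronic energy above the separated molecules at M06-2X/6-31G(d)//B3LYP-D3(BJ)/def2-SVP in the gas phase. Then comes a barrier that comes to 15.6 kcal/mol in electronic energy above the separated molecules at M06-2X/6-311+G(d,p)//B3LYP-D3(BJ)/def2-SVP in the gas phase. Next stands a barrier that comes to 15.6 kcal/mol in electronic energy above the separated molecules at ωB97X-D/6-311+G(d,p)//B3LYP-D3(BJ)/def2-SVP in the gas phase. The series closes with a barrier that comes to 12.9 kcal/mol in electronic energy above the separated molecules at ωB97M-V/def2-TZVP//B3LYP-D3(BJ)/def2-SVP in the gas phase.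

And the two ends of the step? Set the separated reactants against `C=C(CC(F)F)[S@](C)=O`, once more level by level. You start from a -28.0 kcal/mol reaction energy in electronic energy between the separate, relaxed molecules of the two sides at B3LYP-D3(BJ)/def2-SVP in the gas phase. Then you have a -27.5 kcal/mol reaction energy in electronic energy between the separate, relaxed molecules of the two sides at M06-2X/6-31G(d)//B3LYP-D3(BJ)/def2-SVP in the gas phase. Then comes a -21.2 kcal/mol reaction energy in electronic energy between the separate, relaxed molecules of the two sides at M06-2X/6-311+G(d,p)//B3LYP-D3(BJ)/def2-SVP in the gas phase. Next stands a -24.1 kcal/mol reaction energy in electronic energy between the separate, relaxed molecules of the two sides at ωB97X-D/6-311+G(d,p)//B3LYP-D3(BJ)/def2-SVP in the gas phase. The series closes with a -31.0 kcal/mol reaction energy in electronic energy between the separate, relaxed molecules of the two sides at ωB97M-V/def2-TZVP//B3LYP-D3(BJ)/def2-SVP in the gas phase.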